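`COC(=O)[N-:8]/[N+:4](C)=[N:2]/C.C[CH:7]=[CH2:5]`

You asked: when the group on N8 of this three-nitrogen partner is changed, how high is the barrier to addition across propene, and what else changes from one member to the next?

Start with the reaction as drawn, taking the methoxycarbonyl member: `COC(=O)[N-:8]/[N+:4](C)=[N:2]/C.C[CH:7]=[CH2:5]>>COC(=O)[N:8]1[N:4](C)[N:2](C)[CH2:5][C@@H:7]1C`. Look at the neighbours of the reacting atoms. N2 and the central N4 each carry a methyl group. N8, at the other end of the nitrogen chain, carries the group that varies. As drawn, N8 bears the negative formal charge and N4 the positive one. On the alkene `[CH2:5]=[CH:7]C`, C7 bears a methyl group and C5 is the methylene end.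

In every member, N2-C5 forms, N8-C7 forms, N2-N4 drops to a single bond and C5-C7 drops to a single bond. The product holds a ring of five atoms, three nitrogens and two carbons.

What differs sits directly on N8. In `C/[N:2]=[N+:4](\C)[N-:8]C(=O)OC`, the methoxycarbonyl member, a carbonyl carbon is bonded to N8 and carries a methoxy group. In `C/[N:2]=[N+:4](\C)[N-:8]CC(=O)OC`, the (methoxycarbonyl)methyl member, a methylene carbon stands between N8 and the ester carbonyl. In `CCOC(=O)[N-:8]/[N+:4](C)=[N:2]/C`, the ethoxycarbonyl member, the carbonyl carbon on N8 carries an ethoxy group. In `C/[N:2]=[N+:4](\C)[N-:8]C(=O)C(F)(F)F`, the trifluoroacetyl member, the carbonyl carbon on N8 carries a trifluoromethyl group. Three members therefore have a carbonyl carbon on the reacting nitrogen, and one has a saturated carbon there.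

What could one reason from these drawings alone? The forecaster reasoned that the barrier would depend on how available the negative charge on N8 was for bond formation. It thought that the saturated carbon in the (methoxycarbonyl)methyl member would insulate N8 from the ester group. The forecaster expected that the charge would stay on nitrogen there and that this member would have the lowest barrier. The forecaster argued that a carbonyl directly on N8 would draw the lone pair toward its oxygen and make the dipole less reactive. It judged that the methoxycarbonyl and ethoxycarbonyl members should therefore have higher barriers and lie very close to each other. The forecaster assumed that the ethyl group would push back slightly more electron density than methyl, and that ethoxycarbonyl would lie just below methoxycarbonyl. The forecaster reasoned that the trifluoromethyl group would make the carbonyl far more withdrawing, and that the trifluoroacetyl member should have the highest barrier of the four.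

Now for the calculation. Barriers are counted from the separated molecules; unless something else is named they are given in electronic energy, in the gas phase, at ωB97M-V/def2-TZVP//B3LYP-D3(BJ)/def2-SVP. The blind forecast that the barriers would rise in the order the (methoxycarbonyl)methyl member, the ethoxycarbonyl member, the methoxycarbonyl member and the trifluoroacetyl member does not hold: in rising order of the barrier in electronic energy above the separated molecules at ωB97M-V/def2-TZVP//B3LYP-D3(BJ)/def2-SVP in the gas phase: the ethoxycarbonyl member, 11.0 kcal/mol, and the methoxycarbonyl member, 11.2 kcal/mol, about the same; the trifluoroacetyl member, 12.6 kcal/mol; the (methoxycarbonyl)methyl member, 25.4 kcal/mol. Those four barriers give a range of 14.4 kcal/mol between the lowest and the highest value of the barrier in electronic energy above the separated molecules at ωB97M-V/def2-TZVP//B3LYP-D3(BJ)/def2-SVP in the gas phase in the series.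

Next, take one other quantity at a time. Which reaction energies go with these four members? In rising order of the reaction energy in electronic energy between the separate, relaxed molecules of the two sides at ωB97M-V/def2-TZVP//B3LYP-D3(BJ)/def2-SVP in the gas phase: the ethoxycarbonyl member, -51.3 kcal/mol, and the trifluoroacetyl member, -50.6 kcal/mol, about the same; the methoxycarbonyl member, -42.2 kcal/mol; the (methoxycarbonyl)methyl member, -34.0 kcal/mol.

Then comes the saddle point itself. Bond orders are Wiberg bond orders in the IAO basis and charges are IAO charges, at B3LYP-D3(BJ)/def2-SVP. How far have the new bonds come there? The transition state is early in all four members. The two forming bonds can now be read one at a time. For the bond from the nitrogen end to the methylene carbon, in rising order of the length of N2-C5 at the transition state: the trifluoroacetyl member, 2.03 Å; the (methoxycarbonyl)methyl member, 2.11 Å, and the ethoxycarbonyl member, 2.12 Å, and the methoxycarbonyl member, 2.12 Å, about the same. For the bond to the methyl-bearing carbon, in rising order of the length of N8-C7 at the transition state: the (methoxycarbonyl)methyl member, 2.14 Å, and the ethoxycarbonyl member, 2.16 Å, and the methoxycarbonyl member, 2.16 Å, about the same; the trifluoroacetyl member, 2.22 Å. Two members can be read on their own: N2-C5 and N8-C7 are about equally far along at the transition state of the (methoxycarbonyl)methyl member, and at the transition state of the ethoxycarbonyl member, N2-C5 and N8-C7 are about equally far along.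

Turn now to the charges at the saddle point, one atom at a time. For the alkene carbon that bears the methyl group, in rising order of the charge on C7 at the transition state: the (methoxycarbonyl)methyl member, -0.10 e; the ethoxycarbonyl member, -0.06 e, and the methoxycarbonyl member, -0.06 e, and the trifluoroacetyl member, -0.04 e, about the same. At the nitrogen end that bonds to the methylene carbon, the calculation has N2 with a charge of -0.17 e at the transition state of the methoxycarbonyl member and N2 with a charge of -0.21 e at the transition state of the (methoxycarbonyl)methyl member. The remaining two members show N2 with a charge of -0.17 e at the transition state of the ethoxycarbonyl member and N2 with a charge of -0.15 e at the transition state of the trifluoroacetyl member.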